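`N#C[C@@H:3]1[C:8](=O)[CH:4]=[C:7]1c1ccc(C(F)(F)F)cc1`

Question: how high is the barrier of the step below at three levels of theory, and what does each change of level do to that number?

Answer: the reactant is a four-membered ring with a carbonyl group at C8. Next to it, C3 carries the cyano group and one hydrogen. C7 carries a benzene ring with a trifluoromethyl group in the para position, and C4 carries one hydrogen and is doubly bonded to C7. The reaction as drawn is `N#C[C@@H:3]1[C:8](=O)[CH:4]=[C:7]1c1ccc(C(F)(F)F)cc1>>N#C/[CH:3]=[C:7](/c1ccc(C(F)(F)F)cc1)[CH:4]=[C:8]=O`. C8-C3 breaks and the ring opens. C7-C3 rises to a double bond, C4-C7 drops to a single bond, and C8-C4 rises to a double bond, with the oxygen staying on C8.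

As drawn, from left to right, this step is an electrocyclic ring opening of a cyclobutenone to a vinylketene.

The saddle point and the minima on both sides were optimised at B3LYP-D3(BJ)/def2-SVP. The levels B3LYP-D3(BJ)/def2-TZVP and ωB97M-V/def2-TZVP are single points on those geometries. What does each of these two levels do to the barrier? How high does the barrier stand at each level?

As a convention, barriers are counted from the minimum at the reactant end of the path; unless something else is named they are given in electronic energy, in the gas phase, at B3LYP-D3(BJ)/def2-SVP. For the change of basis set alone, in electronic energy in the gas phase, the change from B3LYP-D3(BJ)/def2-SVP to B3LYP-D3(BJ)/def2-TZVP//B3LYP-D3(BJ)/def2-SVP lowers the barrier, counted from the minimum at the reactant end of the path, by 1.8 kcal/mol. For the third level, which differs from the geometry's own in functional and in basis set, in electronic energy in the gas phase, the change from B3LYP-D3(BJ)/def2-SVP to ωB97M-V/def2-TZVP//B3LYP-D3(BJ)/def2-SVP raises the barrier, counted from the minimum at the reactant end of the path, by 2.9 kcal/mol.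

Now the barriers themselves, in the same order. The step carries a 21.2 kcal/mol barrier in electronic energy above the minimum at the reactant end of the path at B3LYP-D3(BJ)/def2-SVP in the gas phase. Next stands a 19.4 kcal/mol barrier in electronic energy above the minimum at the reactant end of the path at B3LYP-D3(BJ)/def2-TZVP//B3LYP-D3(BJ)/def2-SVP in the gas phase. The third entry is a 24.1 kcal/mol barrier in electronic energy above the minimum at the reactant end of the path at ωB97M-V/def2-TZVP//B3LYP-D3(BJ)/def2-SVP in the gas phase.

What remains is the open chain against the ring, again in the same order. The step has a -5.9 kcal/mol reaction energy in electronic energy between the minima at the two ends of the path at B3LYP-D3(BJ)/def2-SVP in the gas phase. Then comes a -7.7 kcal/mol reaction energy in electronic energy between the minima at the two ends of the path at B3LYP-D3(BJ)/def2-TZVP//B3LYP-D3(BJ)/def2-SVP in the gas phase. The third entry is a -3.7 kcal/mol reaction energy in electronic energy between the minima at the two ends of the path at ωB97M-V/def2-TZVP//B3LYP-D3(BJ)/def2-SVP in the gas phase.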